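`Fc1cc(F)cc([C:9]2=[CH:6][C@@H:7]3O[C@H:3]2[CH:1]=[CH:2]3)c1>>Fc1cc(F)cc([C:9]#[CH:6])c1.o1[cH:7][cH:2][cH:1][cH:3]1`

`FC(F)(F)[C:9]1=[CH:6][C@H:7]2O[C@@H:3]1[CH:1]=[CH:2]2>>FC(F)(F)[C:9]#[CH:6].o1[cH:7][cH:2][cH:1][cH:3]1`

One class holds both reactions shown: taken from left to right as drawn, either one is a retro-Diels-Alder loss of an alkyne from a 7-oxanorbornadiene to a furan.

One group is all that separates the two structures: the 3,5-difluorophenyl member carries a 3,5-difluorophenyl group on C9, and the trifluoromethyl member carries a trifluoromethyl group there. On the left-hand side, each member is a single bicyclic molecule: a six-membered carbon ring with an oxygen bridge between C3 and C7, and two ring double bonds, C9-C6 and C2-C1. On the right-hand side stand two separate molecules. One is a terminal alkyne built from C9 and C6, with a hydrogen on C6. The other is a furan, whose five-membered ring holds the oxygen, C7, C2, C1 and C3, and this furan is the same molecule for both members. Two ring bonds are gone: C7-C6 and C3-C9 break, and that cut parts the alkyne from the furan. No new bond joins atoms that were unbonded on the left. The right-hand side differs in the bond orders between atoms already joined: C9-C6 rises to a triple bond, C7-C2 and C1-C3 each rise to a double bond, and C2-C1 drops to a single bond. The changed group stands directly on C9 on both sides, an atom at the end of both C3-C9 and C9-C6. On the right-hand side the group belongs to the alkyne, and the furan carries neither group.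

Both reaction energies are defined alike: the difference between the separate, relaxed molecules of the two sides, with the left-hand side subtracted; what is compared throughout is the electronic reaction energy at B3LYP-D3(BJ)/def2-SVP; lower means more negative or less positive, and a lower member is named only where the two differ by more than 1.0 kcal/mol; the structures of reactants and products were optimised once, in the gas phase, and both media use them. In the gas phase the 3,5-difluorophenyl member shows a reaction energy of 13.0 kcal/mol, the trifluoromethyl member one of 19.2 kcal/mol; the difference comes to 6.2 kcal/mol, and the lower value belongs to the 3,5-difluorophenyl member. Taken in a conductor-like polarizable continuum model of acetonitrile, the reaction energy is 13.2 kcal/mol in the 3,5-difluorophenyl member's case and 19.2 kcal/mol in the trifluoromethyl member's, so that the 3,5-difluorophenyl member lies 6.0 kcal/mol lower. On paper, the trifluoromethyl member's reaction forwards and the 3,5-difluorophenyl member's backwards add up to an exchange, whose energy is the trifluoromethyl member's reaction energy less the 3,5-difluorophenyl member's. Between the gas phase and the conductor-like model of acetonitrile the shifts in reaction energy are +0.2 kcal/mol for the 3,5-difluorophenyl member, 0.0 kcal/mol for the trifluoromethyl member; with its sign, the difference is +6.2 kcal/mol before and +6.0 kcal/mol after the change, 0.2 kcal/mol apart. For 202 pairs from 157 reactions of the class, the median shift of a reaction energy is 1.0 kcal/mol in size, the median change of a difference 0.4 kcal/mol; eight in ten differences change by 0.8 kcal/mol or less; 108 pairs can be ranked in the gas phase, and in the conductor-like model of acetonitrile the ranking is unchanged in 99, reversed in none and lost, as too close, in 9; that count includes this pair. For a pair of the class that was not counted, the difference in the gas phase serves as the estimate in the conductor-like model of acetonitrile, to within 0.8 kcal/mol eight times out of ten; of the 108 ranked pairs the ranking survives in 99; single reaction energies are shifted at least twice as much, 1.0 kcal/mol against 0.4 kcal/mol in the median; the 0.8 kcal/mol reflects how the differences scatter, not how accurate the continuum model is. Held against that rule, this pair's difference changes by 0.2 kcal/mol, within the rule's 0.8 kcal/mol; the 3,5-difluorophenyl member stays the lower member, in the gas phase and in the conductor-like model of acetonitrile.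

How often such an estimate holds was counted on some computed cases of the class; for further cases it may hold less often.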